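I start at the reactant end of the path, with the ring whole. The step as drawn is `C[C:4]1(C)[C:6](c2ccccc2Cl)=[CH:9][CH2:8][S:1]1(=O)=O>>C[C:4](C)=[C:6](c1ccccc1Cl)[CH:9]=[CH2:8].O=[S:1]=O`. The step drawn here, read from left to right, is a cheletropic loss of sulfur dioxide from a 3-sulfolene to a diene.

I read the ring atom by atom. S1 carries two oxygens and is bonded to C4 and C8. C4 carries two methyl groups and is bonded to C6. C6 carries a chlorophenyl group, with the chlorine ortho to the point of attachment, and is double-bonded to C9. C9 carries one hydrogen and is bonded to C8. C8 carries two hydrogens and closes the ring back to S1. That makes five ring atoms: S1, C4, C6, C9, C8.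

Now the other side of the arrow. S1 stands apart with its two oxygens, as sulfur dioxide. The four carbons C4, C6, C9 and C8 stay in one open chain. So two bonds break: C4-S1 and C8-S1. I commit to that. Nothing else leaves, and no hydrogen moves.

The chain must then carry its bonds differently. C4-C6 rises to a double bond. C9-C8 rises to a double bond. C6-C9 drops to a single bond. Outside the chlorophenyl group, the ring as drawn has one carbon-carbon double bond and the open chain has two. The chlorophenyl group stays on C6, and both methyl groups stay on C4.

The two carbons on S1 differ as drawn. C4 has two methyl groups and no hydrogen. C8 has two hydrogens. I note that and move on.

Now I need a scale for energies and bonds. The setting, unless another is named: electronic energy, B3LYP-D3(BJ)/def2-SVP, the gas phase, with a barrier measured from the minimum at the reactant end of the path. Charges are IAO charges and bond orders are Wiberg bond orders in the IAO basis.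

I go to the path itself and watch the two bonds to S1, C4-S1 and C8-S1. At 1% of the stretch of the path in which the bonds change, the electronic energy at B3LYP-D3(BJ)/def2-SVP in the gas phase is 5.4 kcal/mol above the minimum at the reactant end of the path, with C4-S1 at 1.92 Å (bond order 0.66), C8-S1 at 1.87 Å (0.71).

I turn to the next point and keep to the same two bonds, C4-S1 and C8-S1. At 47% of that stretch the energy is 19.5 kcal/mol, with C4-S1 at 2.30 Å (bond order 0.34), C8-S1 at 2.40 Å (0.30). From the point at 47% of that stretch the energy has 17.3 kcal/mol yet to fall to the minimum at the product end of the path. The step carries a reaction energy of 2.2 kcal/mol at B3LYP-D3(BJ)/def2-SVP in the gas phase, in electronic energy, between the minima at the two ends of the path.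

How high is the barrier? The climb comes out as a 19.5 kcal/mol barrier at B3LYP-D3(BJ)/def2-SVP in the gas phase, in electronic energy, above the minimum at the reactant end of the path. Beside it stands a 34.0 kcal/mol barrier at ωB97M-V/def2-TZVP//B3LYP-D3(BJ)/def2-SVP in the gas phase, in electronic energy, above the minimum at the reactant end of the path.

Where does the transition state lie? 47% of the stretch of the path in which the bonds change lies before the transition state. At the transition state the two breaking bonds stand, on average, at 58% of their change in bond order; under 40% counts as early and over 60% as late, so it is central; the per cent of the stretch measures something else, the place on the way. Along the path the bonds change in one stage. With the geometries unchanged, a better level, ωB97M-V/def2-TZVP, gives this step a reaction energy of +15.0 kcal/mol.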